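What barrier does this step have in two kinds of calculation, and what do I allow for on a next step of its class?

Let us begin with what is drawn, the groups on and next to the atoms that react: `O=c1o[cH:4][cH:1][c:5](C(F)(F)F)[cH:9]1.CO[C:8]#[C:2]C>>CO[C:8]1=[C:2](C)[C@@H:4]2OC(=O)[C@H:9]1[C:5](C(F)(F)F)=[CH:1]2`. As drawn, from left to right, this step is a Diels-Alder reaction of a 2-pyrone with an alkyne.

The pyrone `O=c1[cH:9][c:5](C(F)(F)F)[cH:1][cH:4]o1` is a six-membered ring of five carbons and one oxygen. C4 carries a hydrogen and is bonded directly to the ring oxygen. C9 also carries a hydrogen and stands next to the carbonyl carbon of the ring. C5, bonded to C9, bears the trifluoromethyl group. C1 carries a hydrogen and links C5 to C4. The four carbons C4, C1, C5 and C9 thus form a chain, and its two ends, C4 and C9, are the atoms that take on new partners.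

The alkyne `C[C:2]#[C:8]OC` has two distinct ends: C8 bears a methoxy group and C2 bears a methyl group.

Now the changes. C9 bonds to C8, the methoxy end, and C4 bonds to C2, the methyl end, so C9-C8 and C4-C2 are the two new bonds. Within the old ring, C5-C1 rises to a double bond, while C9-C5 and C1-C4 each drop to a single bond. C8-C2 drops from a triple to a double bond.

The product `CO[C:8]1=[C:2](C)[C@H:4]2[CH:1]=[C:5](C(F)(F)F)[C@@H:9]1C(=O)O2` holds a new carbon ring of C9, C8, C2, C4, C1 and C5, and the ring oxygen and the carbonyl carbon now form a bridge from C4 to C9.

On geometries from B3LYP-D3(BJ)/def2-SVP throughout: electronic energies in the gas phase, with barriers from the separated molecules. This step's barrier is 17.9 kcal/mol at B3LYP-D3(BJ)/def2-SVP and 21.8 kcal/mol at ωB97M-V/def2-TZVP: it moves by +3.9 kcal/mol. The class's own record, 163 steps computed alike: a median move of +4.7 kcal/mol, eight of ten from +4.0 kcal/mol to +7.1 kcal/mol: this step lies under the lower end of that span. In eight of ten or more of these steps the class's median, added to the barrier at B3LYP-D3(BJ)/def2-SVP, gave the barrier at ωB97M-V/def2-TZVP to within 2.4 kcal/mol: on a next step of the class computed alike allow for that much. This step's own sum, 22.6 kcal/mol, misses its barrier at ωB97M-V/def2-TZVP by 0.8 kcal/mol: within the allowance; that allowance is the span's longer side: a step can lie beyond the nearer end of the span and within the allowance; without the median added the miss is 3.9 kcal/mol; this step is itself among the 163 steps counted.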